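`[H]/N=[C:3](/C)[NH:7][CH:1]=[CH2:8]`

C3-C8 has to form and N7-C3 has to break, in `[H]/N=[C:3](/C)[NH:7][CH:1]=[CH2:8]>>[H]/N=[C:3](/C)[CH2:8]/[CH:1]=[N:7]\[H]`. A carbon-carbon bond forms, a carbon-nitrogen bond breaks, a carbon-nitrogen single bond becomes a double bond and a carbon-carbon double bond becomes a single bond: this step and the other members of its class, steps that start from one molecule, taken from two public data sets and computed anew, share this pattern of bonds. In the steps of one class the same bonds change and the same ones share an atom; the members have at most 10 non-hydrogen atoms.

The reactant is an open chain with no formal charge on any atom. C3 is the amidine carbon: it carries a methyl group, a double bond to an imine nitrogen with its one hydrogen, and a single bond to N7. N7 has one hydrogen of its own and a single bond to C1. C1 has one hydrogen and a double bond to C8, and C8 is the methylene end of the chain with two hydrogens. The reacting atoms run C3, N7, C1, C8 along the chain, and C3 and C8 have no bond between them as drawn. N7-C3 breaks and C3-C8 forms, while N7-C1 rises to a double bond and C1-C8 drops to a single bond. At the saddle point these four reacting atoms form a ring of four atoms. The product has C8 as a methylene link between C3 and C1, and a new imine at the other end: C1 bears one hydrogen, and N7 bears one hydrogen and its double bond to C1.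

One level throughout, B3LYP-D3(BJ)/def2-SVP, geometries and harmonic frequencies included; 298.15 K, an ideal gas at 1 atm; in this class one molecule passes through the saddle point; each barrier is taken from the minimum at the reactant end of the path. From electronic to Gibbs free energy a barrier adds three changes: zero-point energy, thermal enthalpy, and entropy times minus the temperature. This step's barrier goes from 85.0 kcal/mol in electronic energy to 83.4 kcal/mol in free energy: by -1.6 kcal/mol. Counted over 194 of the class's steps, the correction has a median of -1.7 kcal/mol; the middle four fifths reach from -3.4 kcal/mol to -0.6 kcal/mol; the step told here lies inside that range. With only the electronic barrier of a further step in hand: take off 1.7 kcal/mol, keep 1.7 kcal/mol as margin; at least four of five counted steps lay inside. Here: 83.3 kcal/mol with the median correction, 83.4 kcal/mol by the calculation: 0.1 kcal/mol apart, inside the margin.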